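`CS[C:3]1=[C:11](C)[C@H:7]2[N:6]=[N:4][C@:10]1(C)[N:8]=[N:1]2>>CS[c:3]1[c:10](C)[n:4][n:6][cH:7][c:11]1C.[N:1]#[N:8]`

`CC[C:3]1=[C:11](C)[C@H:7]2[N:6]=[N:4][C@:10]1(C)[N:8]=[N:1]2>>CC[c:3]1[c:10](C)[n:4][n:6][cH:7][c:11]1C.[N:1]#[N:8]`

The pair shown is made of two reactions of a single class: each time, from left to right as drawn, a retro-Diels-Alder loss of dinitrogen from the bicyclic adduct of an azine and an alkyne.

The methylthio member and the ethyl member differ in a single group: C3 carries a methylthio group in the methylthio member and an ethyl group in the ethyl member. On the left-hand side of each reaction stands one bicyclic molecule, whose bridgeheads C7 and C10 are joined by three two-atom bridges: C3 and C11, N6 and N4, N8 and N1, each pair linked by a double bond. The right-hand side holds two molecules: a six-membered ring of C3, C10, N4, N6, C7 and C11, with every ring bond drawn alike, neither single nor double, and dinitrogen, made of N1 and N8. In both reactions C10-N8 and N1-C7 break. N8-N1 rises to a triple bond. C10-N4, C10-C3, C7-N6 and C7-C11, single on the left-hand side, gain double-bond character, while N6-N4 and C3-C11 give up part of their double-bond character. The changed group stands on C3 on both sides. That atom is one end of C10-C3 and lies next to C10, which gives up N8. C7 is further off, with C11 between it and C3.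

The reaction energies compared come from the single level B3LYP-D3(BJ)/def2-SVP, for the gas phase; lower means more negative or less positive, and a lower member is named only where the two differ by more than 1.0 kcal/mol; the structures of reactants and products were optimised once, at B3LYP-D3(BJ)/def2-SVP, and their harmonic frequencies come from that level too; one definition serves both members: right-hand side less left-hand side, taken between the separate, relaxed molecules of the two sides; a molecule's zero-point-corrected energy takes in, beside the electronic energy, the energy that its harmonic vibrations keep at absolute zero.

The methylthio member has a reaction energy of -57.3 kcal/mol in electronic energy, the ethyl member one of -59.0 kcal/mol: a difference of 1.7 kcal/mol, and the ethyl member lies lower.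

In the zero-point-corrected energy the reaction energy of the methylthio member is -59.6 kcal/mol and that of the ethyl member -61.2 kcal/mol; the difference comes to 1.6 kcal/mol, and the lower value belongs to the ethyl member.

The difference, the ethyl member's reaction energy less the methylthio member's, is what a formal exchange would cost or give: the ethyl member's reaction forwards together with the methylthio member's backwards.

The methylthio member's reaction energy shifts by -2.3 kcal/mol between electronic energy and the zero-point-corrected energy; the ethyl member's shifts by -2.2 kcal/mol; that takes the difference from -1.7 kcal/mol to -1.6 kcal/mol: a change of 0.1 kcal/mol.

For 53 counted pairs from 42 reactions of the class, the median shift of a reaction energy is 2.4 kcal/mol in size, the median change of a difference 0.1 kcal/mol; eight in ten differences change by 0.2 kcal/mol or less; a lower member is named in electronic energy in 30 pairs; in the zero-point-corrected energy that member stays lower in 29, gives way in none, and the call is too close in 1; the pairs counted for the class include this pair.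

If a pair is a new one of this class, take the difference in the zero-point-corrected energy to be its value in electronic energy: within 0.2 kcal/mol of that value eight times out of ten; the lower member stays the lower in 29 of 30 pairs that can be ranked; one reaction energy alone shifts by 2.4 kcal/mol in the median, at least double the 0.1 kcal/mol of a difference; what is measured is the change of the kind of energy, not the error of the harmonic treatment.

Held against that rule, this pair's difference changes by 0.1 kcal/mol, within the rule's 0.2 kcal/mol; the ethyl member stays the lower member, in electronic energy and in the zero-point-corrected energy.

How often such an estimate holds was counted on some computed cases of the class; for further cases it may hold less often.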